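Let us read the drawn structures, starting with the carbon in the middle. In `N#C[CH:8](O)[C:4]#[N:5]` the atom C8 carries four things: a hydrogen, a hydroxyl group and two cyano groups. One of the cyano groups is the one that reacts. Its carbon is C4, its nitrogen is N5, and it is bound to C8 through C4. The other cyano group and the hydroxyl group stay on C8 on both sides of the arrow.

Now look at the product, `N#C[C@H:8](O)[N+:5]#[C-:4]`. What is different? The same two atoms C4 and N5 are still joined, but the group has turned round. N5 now sits on C8 and bears a formal positive charge, while C4 is the free end and bears a formal negative charge. So the cyano group has become an isocyano group. Read as bonds, C8-C4 breaks and C8-N5 forms. No other atom changes its neighbours.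

Which atoms take part at the top of the path? Only three of them, C8, C4 and N5, and these three reacting atoms form a ring in the transition state.

That leaves several questions for you. How high does the energy go while the group swings round? Where on the path does the transition state lie? Do the bonds change in a single stage or in several? And where does each of the two bonds at C8 reach the midpoint of its own change?

Two conventions come in here, and then we walk. On the bonds, by bond order is meant the Wiberg bond order in the IAO basis. On the energies, barriers are counted from the minimum at the reactant end of the path; unless something else is named they are given in electronic energy, in the gas phase, at B3LYP-D3(BJ)/def2-SVP.

Start at the reactant end and keep your eye on the two distances from C8, the one to C4 and the one to N5. 3% into the stretch of the path in which the bonds change, the energy at B3LYP-D3(BJ)/def2-SVP stands at 32.9 kcal/mol; C8-N5 is 2.27 Å long (bond order 0.05), C8-C4 is 1.55 Å long (0.90).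

Next, ask about the course of the change itself. At this level of theory along the path the bonds change in one stage. As for the midpoints, the calculation gives that C8-C4 reaches half of its change at 41% of the stretch of the path in which the bonds change, and that C8-N5 reaches half of its change at 60% of that stretch.

Where is the top? At this level the transition state lies at 48% of that stretch, and the saddle point is central. How high is it? The climb comes out as a 55.9 kcal/mol barrier in electronic energy above the minimum at the reactant end of the path at B3LYP-D3(BJ)/def2-SVP in the gas phase, and the second level of theory gives a 52.4 kcal/mol barrier in electronic energy above the minimum at the reactant end of the path at ωB97M-V/def2-TZVP//B3LYP-D3(BJ)/def2-SVP in the gas phase.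

Now go on past the top to the product end. Look again at the same two distances from C8, and at the energy that goes with them. What do you find there? In the calculation, 99% into the stretch of the path in which the bonds change, the energy at B3LYP-D3(BJ)/def2-SVP stands at 32.4 kcal/mol; C8-N5 is 1.50 Å long (bond order 0.88), C8-C4 is 2.31 Å long (0.05).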